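`C[N+:9](C)([O-:4])[CH2:2][C:1]#[C:7]c1cccc(F)c1`

Two bonds have to change, C7-O4 forms and C2-N9 breaks, and you can see both in the drawn reaction: `C[N+:9](C)([O-:4])[CH2:2][C:1]#[C:7]c1cccc(F)c1>>C[N:9](C)[O:4][C:7](c1cccc(F)c1)=[C:1]=[CH2:2]`. Trace the atoms on the left. N9 carries the formal positive charge, two methyl groups, C2 and O4, and O4 carries the formal negative charge. C2 is a methylene group joined to C1, and C1 is triply bonded to C7, which bears the fluorophenyl ring. On the right, O4 stands between N9 and C7, and N9 has lost its formal charge. C1-C2 rises to a double bond, and C7-C1, drawn triple on the left, is drawn double on the right. As drawn, from left to right, this step is a [2,3] shift of propargylamine N-oxides to O-allenyl hydroxylamines.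

So what do you want to know? How high is the barrier of this one saddle point? Which kind of energy do you quote, which level of theory, which medium?

Let us fix the ground before any energy: unless the sentence names something else, read every energy as electronic energy at ωB97M-V/def2-TZVP on geometries from B3LYP-D3(BJ)/def2-SVP in the gas phase and every barrier as measured from the reactant at its lowest located minimum. From the reactant, then, the calculation gives a barrier of 21.8 kcal/mol in electronic energy above the reactant at its lowest located minimum at ωB97M-V/def2-TZVP//B3LYP-D3(BJ)/def2-SVP in the gas phase.

Now stay on this saddle point and change only the kind of energy. What does zero-point energy do? Next comes a barrier of 20.1 kcal/mol in electronic energy with zero-point energy above the reactant at its lowest located minimum at ωB97M-V/def2-TZVP//B3LYP-D3(BJ)/def2-SVP in the gas phase. Enthalpy brings a barrier of 20.0 kcal/mol in enthalpy above the reactant at its lowest located minimum at ωB97M-V/def2-TZVP//B3LYP-D3(BJ)/def2-SVP in the gas phase. And free energy? You now have a barrier of 19.9 kcal/mol in free energy (harmonic, 1 atm) above the reactant at its lowest located minimum at ωB97M-V/def2-TZVP//B3LYP-D3(BJ)/def2-SVP in the gas phase.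

Now the soft vibrations. The treatment of low modes after Grimme gives each vibration an entropy between that of a harmonic oscillator and that of a free rotor, the closer to the rotor the softer the vibration, while zero-point energy and enthalpy stay harmonic. With that treatment you get a barrier of 20.0 kcal/mol in free energy (low modes after Grimme, 1 atm) above the reactant at its lowest located minimum at ωB97M-V/def2-TZVP//B3LYP-D3(BJ)/def2-SVP in the gas phase.

And the standard state? Take the harmonic case again, and you find a barrier of 19.9 kcal/mol in free energy (harmonic, 1 M) above the reactant at its lowest located minimum at ωB97M-V/def2-TZVP//B3LYP-D3(BJ)/def2-SVP in the gas phase. With the low modes treated as above, you have a barrier of 20.0 kcal/mol in free energy (low modes after Grimme, 1 M) above the reactant at its lowest located minimum at ωB97M-V/def2-TZVP//B3LYP-D3(BJ)/def2-SVP in the gas phase.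

Next, keep the geometries and return to the bare electronic energy. What does another level of theory give? The barrier in electronic energy above the reactant at its lowest located minimum in the gas phase, always with the saddle point and the minima on both sides as optimised at B3LYP-D3(BJ)/def2-SVP, comes to 12.3 kcal/mol at B3LYP-D3(BJ)/def2-SVP, 23.6 kcal/mol at M06-2X/6-311+G(d,p), 18.5 kcal/mol at PBE0-D3(BJ)/def2-TZVP, 21.7 kcal/mol at ωB97X-D/6-311+G(d,p) and 21.8 kcal/mol at ωB97M-V/def2-TZVP. How far does each level stand from the one that made the geometries? Set against B3LYP-D3(BJ)/def2-SVP, M06-2X/6-311+G(d,p)//B3LYP-D3(BJ)/def2-SVP raises the barrier, counted from the reactant at its lowest located minimum, by 11.3 kcal/mol; both barriers are in electronic energy in the gas phase. Next, set against B3LYP-D3(BJ)/def2-SVP, PBE0-D3(BJ)/def2-TZVP//B3LYP-D3(BJ)/def2-SVP raises the barrier, counted from the reactant at its lowest located minimum, by 6.2 kcal/mol; both barriers are in electronic energy in the gas phase. Then, set against B3LYP-D3(BJ)/def2-SVP, ωB97X-D/6-311+G(d,p)//B3LYP-D3(BJ)/def2-SVP raises the barrier, counted from the reactant at its lowest located minimum, by 9.4 kcal/mol; both barriers are in electronic energy in the gas phase.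

One item is left on your list: the medium. The barrier, counted from the reactant at its lowest located minimum, rises by 4.2 kcal/mol on the way from the gas phase into a conductor-like polarizable continuum model of acetonitrile, at B3LYP-D3(BJ)/def2-SVP, in electronic energy. Next, the barrier, counted from the reactant at its lowest located minimum, rises by 2.5 kcal/mol on the way from the gas phase into the SMD (solvation model based on density) continuum model of acetonitrile, at B3LYP-D3(BJ)/def2-SVP, in electronic energy. For the other solvent, the barrier, counted from the reactant at its lowest located minimum, rises by 2.5 kcal/mol on the way from the gas phase into a conductor-like polarizable continuum model of toluene, at B3LYP-D3(BJ)/def2-SVP, in electronic energy. Then, the barrier, counted from the reactant at its lowest located minimum, rises by 1.6 kcal/mol on the way from the gas phase into the SMD (solvation model based on density) continuum model of toluene, at B3LYP-D3(BJ)/def2-SVP, in electronic energy.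

Where does the step lead? The step shows a -22.7 kcal/mol reaction energy in electronic energy between the minima at the two ends of the path at B3LYP-D3(BJ)/def2-SVP in the gas phase. It also has a -16.1 kcal/mol reaction energy in electronic energy between the minima at the two ends of the path at ωB97M-V/def2-TZVP//B3LYP-D3(BJ)/def2-SVP in the gas phase.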